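`CO[c:9]1oc(=O)[cH:1][cH:6][cH:5]1.FC(F)(F)[C:10]#[CH:8]>>CO[C@:9]12OC(=O)[C@H:1]([CH:6]=[CH:5]1)[CH:8]=[C:10]2C(F)(F)F`

`CO[c:9]1[cH:5][cH:6][cH:1]c(=O)[o:2]1.CO[C:10]#[CH:8]>>CO[C@@:9]12[CH:5]=[CH:6][C@@H:1](C(=O)[O:2]1)[CH:8]=[C:10]2OC`

The two reactions shown share their class: either one, taken from left to right as drawn, is a Diels-Alder reaction of a 2-pyrone with an alkyne.

The single change between the two reactions is the group on C10: a trifluoromethyl group in the trifluoromethyl member, a methoxy group in the methoxy member. On the left-hand side of each member stand two molecules: the pyrone, with a methoxy group on C9 and its carbonyl carbon attached to C1, and an alkyne whose triple bond joins C10 to C8, which carries a hydrogen. On the right-hand side stands one bicyclic molecule: C1, C6, C5, C9, C10 and C8 make up a carbocycle, and the carbonyl carbon and the ring oxygen span it from C1 to C9. In both members the right-hand side has two bonds that the left-hand side lacks, C1-C8 and C9-C10, and no bond is gone. With the pyrone ring written in alternating bonds, C1-C6 and C5-C9 drop to a single bond and C6-C5 rises to a double bond; C8-C10 is a triple bond on the left and a double bond on the right. The changed group stands directly on C10 on each side, an atom whose bonds change: on the left it is attached to an alkyne carbon, on the right to the carbon shared by the new C9-C10 bond and the C8-C10 double bond. The new C1-C8 bond lies one atom away from C10, on its neighbour C8.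

The structures of reactants and products were optimised once, at B3LYP-D3(BJ)/def2-SVP, and both levels use them; the reaction energies compared are electronic ones, for the gas phase; lower means further towards the negative; at 1.0 kcal/mol or less apart, two reaction energies are too close to call; either member's reaction energy is a difference between the separate, relaxed molecules of the two sides: right-hand side less left-hand side.

At B3LYP/def2-SVP the reaction energy of the trifluoromethyl member is -28.0 kcal/mol and that of the methoxy member -31.3 kcal/mol; the difference comes to 3.3 kcal/mol, and the lower value belongs to the methoxy member.

The reaction energies at B3LYP-D3(BJ)/def2-SVP are -36.7 kcal/mol (the trifluoromethyl member) and -39.9 kcal/mol (the methoxy member): the methoxy member is lower in reaction energy by 3.2 kcal/mol.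

The methoxy member's reaction energy less the trifluoromethyl member's equals the energy of an exchange on paper, in which the methoxy member's reaction runs forwards and the trifluoromethyl member's backwards.

As the level changes, the trifluoromethyl member's reaction energy shifts by -8.7 kcal/mol, the methoxy member's by -8.6 kcal/mol; the difference reads -3.3 kcal/mol at B3LYP/def2-SVP and -3.2 kcal/mol at B3LYP-D3(BJ)/def2-SVP and so changes by 0.1 kcal/mol.

The count for this class covers 533 pairs built from 315 reactions: the median shift of a reaction energy is 8.9 kcal/mol in size, the median change of a difference 1.1 kcal/mol; eight in ten differences change by 2.3 kcal/mol or less; ranking is possible at B3LYP/def2-SVP for 419 pairs: at B3LYP-D3(BJ)/def2-SVP the ranking comes out the same in 364, opposite in 4, too close to call in 51; this pair was itself counted.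

If a further pair from the class is to be judged, the difference at B3LYP/def2-SVP is kept as the estimate at B3LYP-D3(BJ)/def2-SVP, with 2.3 kcal/mol either way covering eight cases out of ten; the ranking is kept in 364 of 419 ranked pairs; one reaction energy alone shifts by 8.9 kcal/mol in the median, at least double the 1.1 kcal/mol of a difference; what is measured is the change of level, not the error of either level.

This pair: a change of 0.1 kcal/mol in the difference, within the 2.3 kcal/mol that covers eight pairs in ten; at B3LYP/def2-SVP as at B3LYP-D3(BJ)/def2-SVP, the lower reaction energy belongs to the methoxy member.

How often such an estimate holds was counted on some computed cases of the class; for further cases it may hold less often.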